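Two bonds have to be made and two broken in `O=C(C(F)(F)F)[C:1]1=[CH:3][CH2:8][CH2:13][CH:7]=[CH:4]1.O=C1OC(=O)[CH:10]=[CH:2]1>>O=C(C(F)(F)F)[c:1]1[cH:3][cH:8][cH:13][cH:7][cH:4]1.O=C1OC(=O)[CH2:10][CH2:2]1`: H8-C2 and H13-C10 form, while H8-C8 and C13-H13 break. The step drawn here, read from left to right, is a transfer of two hydrogens from a dihydroarene to an alkene, drawn as one step. The molecule on the left is a six-membered carbon ring that carries a trifluoroacetyl group on C1. Its two drawn double bonds are C1-C3 and C7-C4. The remaining two ring carbons, C8 and C13, are neighbours, and each bears two hydrogens; H8 is one of those on C8, H13 one of those on C13. The second reactant is a five-membered ring of four carbons and one oxygen, with a carbonyl group on each side of that oxygen. Its remaining two carbons, C2 and C10, are neighbours joined by a double bond, and each bears one hydrogen. H8 has to travel from C8 to C2, and H13 from C13 to C10. On the right of the arrow, C2-C10 drops to a single bond, and the six-membered ring is a benzene ring that still carries the trifluoroacetyl group on C1.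

The level is B3LYP-D3(BJ)/def2-SVP in the gas phase and the energies are given in electronic energy, unless something else is named; a barrier is counted from the complex of the two partners. Bond orders are Wiberg bond orders in the IAO basis. In the drawn ring, C8-C13 gains double-bond character. Along the path the bonds change in one stage. Do the two new bonds H8-C2 and H13-C10 change together or one after the other, and what of the two bonds that break? Along the path H8-C2 and H13-C10 change together, and along the path H8-C8 and C13-H13 change together.

The atoms to look at along the path are H8 and H13, each bonded to its ring carbon in the reactant, and C2 and C10, which receive them. At 3% of the stretch of the path in which the bonds change the electronic energy at B3LYP-D3(BJ)/def2-SVP in the gas phase is 12.3 kcal/mol above the complex of the two partners, with H8-C2 at 1.95 Å (bond order 0.05), H13-C10 at 1.98 Å (0.05), H8-C8 at 1.11 Å (0.87), C13-H13 at 1.11 Å (0.89).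

Where does the transition state lie? The transition state comes at 50% of the stretch of the path in which the bonds change; judged by how far the bond changes have come, the transition state is early. How do C13-H13 and H13-C10, the bond lost and the bond made at H13, compare at that transition state? C13-H13 and H13-C10 are about equally far along at the transition state. How high does it stand? The calculation gives a 26.7 kcal/mol barrier in electronic energy above the complex of the two partners at B3LYP-D3(BJ)/def2-SVP in the gas phase. Beside it stands a 35.5 kcal/mol barrier in electronic energy above the complex of the two partners at ωB97M-V/def2-TZVP//B3LYP-D3(BJ)/def2-SVP in the gas phase.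

The atoms to look at next are again C2 and C10, now with H8 and H13 bonded to them. At 75% of the stretch of the path in which the bonds change the electronic energy at B3LYP-D3(BJ)/def2-SVP in the gas phase is 1.6 kcal/mol below the complex of the two partners, with H8-C2 at 1.11 Å (bond order 0.80), H13-C10 at 1.12 Å (0.79), H8-C8 at 1.69 Å (0.11), C13-H13 at 1.68 Å (0.12). At 75% of that stretch the path is not yet at its end: the energy there lies 37.9 kcal/mol above the minimum at the product end of the path. The whole step has a reaction energy of -39.5 kcal/mol in electronic energy between the minima at the two ends of the path at B3LYP-D3(BJ)/def2-SVP in the gas phase.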